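Start at the far end of compound P, `CO[c:4]1ccc(Cl)[cH:6][c:1]1-[n:7]1[c:3]([CH3:5])c(-c2nnc(-c3ccc(Cl)c(Cl)c3)o2)c[n:8]1`, with the benzene ring that carries chlorine on neighbouring carbons. That ring is bonded to an oxadiazole, the oxadiazole sits on a carbon of a pyrazole, and the pyrazole nitrogen N7 holds a second benzene ring through its carbon C1. This second ring also carries a chlorine, on the carbon next to C6.

Now read compound Q, `Cc1cc(F)ccc1OC[C@H]1CON=C(c2c[cH:9][c:10](-[c:12]3[o:13]cn[c:15]3C)[c:14]([O:11]C)n2)N1`, the same way. At its far end a benzene ring carries a methyl group and a fluorine. An ether oxygen leads from that ring through a methylene group to a stereocentre in a ring of carbon, nitrogen and oxygen atoms. That ring is bonded to a pyridine, and the pyridine carbon C10 is bonded to C12 of an oxazole.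

Both moving bonds join an azole to a benzene or pyridine ring, and both sit well along the chain from the far end. In each the step is the passage of two linked aromatic rings through one plane. They part at the bond itself: in compound P the azole end is the ring nitrogen N7, and in compound Q it is the ring carbon C12. The source of both geometries and energies is OrbMol v2, a neural network potential.

Take the first drawing again and find the four atoms to watch. Around N7-C1 of compound P, C3 bears a methyl group, N8 is bare, C4 bears a methoxy group and C6 bears a hydrogen. Going through the plane brings C3 of compound P past C6 and N8 past C4. Where C3 of compound P passes C6, the nearest approach is H5···H6 at 1.99 Å. The angle between the two ring planes of compound P is about 60° in the first minimum, 0° in the transition structure and about 60° in the second minimum.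

Turn to the second drawing and find its four atoms in the same way, on the pyridine and on the oxazole. Next to the axis of compound Q, C14 bears a methoxy group, C9 bears a hydrogen, C15 bears a methyl group and O13 is bare. At the transition state C14 of compound Q faces O13 and C9 faces C15. Where C14 of compound Q passes O13, the nearest approach is O11···O13 at 2.60 Å. The twist of one ring against the other of compound Q moves from about 50° through 0° at the saddle to about 50°.

Now for the energies. Numbers mean gas-phase electronic energy, counted from the starting minimum. The computation finds a saddle point 13.1 kcal/mol above the start for compound P and a 2.6 kcal/mol barrier for compound Q. One starting conformer of each molecule was followed. Each drawing has further single bonds along its chain, out towards the far end. The end of compound P lies at 0.0 kcal/mol against the start, which counts as level. Each molecule has one located saddle point here, and others may exist. The end minus the start of compound Q comes to 0.1 kcal/mol, and the two count as level. The potential mimics ωB97M-V with def2-TZVPD. Here is the line to keep for the pair. Compound P has the higher barrier, 10.5 kcal/mol above that of compound Q. Lay the drawings side by side when you read that gap, and go through their rings from the far end to the moving bond. These are different molecules, so a gap in barrier need not come from the axis alone.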